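In `C/[C:5]([CH:4]=[O:1])=[C:6](\N)O` the reacting atoms form one chain of four: the aldehyde oxygen O1 is doubly bonded to C4, C4 is singly bonded to C5, and C5 is doubly bonded to C6. C5 carries a methyl group, C6 carries an amino group and a hydroxyl group, and C4 carries a hydrogen atom. In the product `C[C:5]1=[CH:4][O:1][C@:6]1(N)O` the two chain ends are joined, so the ring has four members and C6 holds four single bonds, three of them to heteroatoms. Four bonds change. C6-O1 forms. C6-C5 drops to a single bond. C5-C4 rises to a double bond. C4-O1 drops to a single bond. The reacting atoms make up a ring of four atoms at the transition state.

From the structures alone, the forecaster reasoned that this is a four-electron ring closure that should run as a single motion, with no intermediate and no pause along the way. The forecaster argued that the open chain would be stabilised by conjugation with the amino and hydroxyl groups on C6. It reasoned that the small ring would give this up, so that the closure should cost energy. The forecaster concluded that the transition state should therefore lie late. The barrier was expected to be high, because the intrinsic cost of such a closure would be raised further by the unfavourable energy balance. The forecaster thought that the groups on C6 could help only slightly.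

Two conventions come before the numbers: energies are given in electronic energy at B3LYP-D3(BJ)/def2-SVP in the gas phase, unless something else is named, and a barrier is counted from the minimum at the reactant end of the path, and by bond order is meant the Wiberg bond order in the IAO basis. The quantity to watch along the path is the contact between the chain ends. Near the reactant side, 22% into the stretch of the path in which the bonds change, the electronic energy at B3LYP-D3(BJ)/def2-SVP in the gas phase stands at 47.4 kcal/mol above the minimum at the reactant end of the path; C6-O1 is 2.21 Å long (bond order 0.17). The next thing to ask is where the top of the profile lies: the transition state comes at 61% of the stretch of the path in which the bonds change. On the position: the blind forecast that the transition state would be late does not hold: judged by how far the bond changes have come, the transition state is central. Beyond the summit the same contact is inspected again: 73% into the stretch of the path in which the bonds change, the electronic energy at B3LYP-D3(BJ)/def2-SVP in the gas phase stands at 49.0 kcal/mol above the minimum at the reactant end of the path; C6-O1 is 1.82 Å long (bond order 0.51). As for the shape of the profile, the blind forecast that the path would run in one stage holds: the path has a single stage. For the height of the climb the calculation gives a 49.3 kcal/mol barrier in electronic energy above the minimum at the reactant end of the path at B3LYP-D3(BJ)/def2-SVP in the gas phase, and beside it a 43.8 kcal/mol barrier in electronic energy above the minimum at the reactant end of the path at ωB97M-V/def2-TZVP//B3LYP-D3(BJ)/def2-SVP in the gas phase. On the height: the blind forecast of 36.0 kcal/mol for the barrier in electronic energy above the minimum at the reactant end of the path at B3LYP-D3(BJ)/def2-SVP in the gas phase came out 13.3 kcal/mol too low.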